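The ring of atoms in which the bonds change has five members, and the drawn reaction names them: `CC[C:2]#[N+:6][O-:7].C1CC1[C:9]#[CH:8]>>CC[c:2]1[n:6][o:7][cH:8][c:9]1C1CC1`. The step drawn here, read from left to right, is a 1,3-dipolar cycloaddition of a nitrile oxide to an alkyne. C2, N6 and O7 belong to the molecule with the ethyl group. N6 carries a formal positive charge and O7 a formal negative one, and the drawn product carries neither. C8 and C9 are the two alkyne carbons of the partner: C8 bears the terminal hydrogen and C9 the cyclopropyl group. C2-C9 forms, and O7-C8 forms.

A sceptic asks what has to be known before anyone quotes a barrier for this step. How high is the saddle point? In which kind of energy? Counted from which zero? Each of these needs a separate reply, and the convention comes ahead of any figure. Unless something else is named, barriers are counted from the separated molecules and given in electronic energy, in the gas phase, at ωB97M-V/def2-TZVP//B3LYP-D3(BJ)/def2-SVP. On that convention the calculation arrives at a barrier that comes to 16.4 kcal/mol in electronic energy above the separated molecules at ωB97M-V/def2-TZVP//B3LYP-D3(BJ)/def2-SVP in the gas phase.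

Is that the figure to quote? Start with the vibrations at the saddle point and in the molecules. Zero-point energy brings the count to a barrier that comes to 17.2 kcal/mol in electronic energy with zero-point energy above the separated molecules at ωB97M-V/def2-TZVP//B3LYP-D3(BJ)/def2-SVP in the gas phase. What of enthalpy? Here the saddle point stands at a barrier that comes to 16.7 kcal/mol in enthalpy above the separated molecules at ωB97M-V/def2-TZVP//B3LYP-D3(BJ)/def2-SVP in the gas phase. Free energy is the next thing to ask about, with every vibration treated as harmonic. That treatment yields a barrier that comes to 29.3 kcal/mol in free energy (harmonic, 1 atm) above the separated molecules at ωB97M-V/def2-TZVP//B3LYP-D3(BJ)/def2-SVP in the gas phase. Going from electronic energy to free energy (harmonic, 1 atm) at B3LYP-D3(BJ)/def2-SVP in the gas phase raises the barrier, counted from the separated molecules, by 12.9 kcal/mol.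

How soft vibrations are handled is a further choice. The treatment of low modes after Grimme gives each vibration an entropy between that of a harmonic oscillator and that of a free rotor, closer to the rotor the softer the vibration, while zero-point energy and enthalpy stay harmonic. With it the saddle point stands at a barrier that comes to 30.1 kcal/mol in free energy (low modes after Grimme, 1 atm) above the separated molecules at ωB97M-V/def2-TZVP//B3LYP-D3(BJ)/def2-SVP in the gas phase.

And the standard state? Under the other standard state, the harmonic treatment yields a barrier that comes to 27.4 kcal/mol in free energy (harmonic, 1 M) above the separated molecules at ωB97M-V/def2-TZVP//B3LYP-D3(BJ)/def2-SVP in the gas phase. The treatment of low modes, under that same state, yields a barrier that comes to 28.2 kcal/mol in free energy (low modes after Grimme, 1 M) above the separated molecules at ωB97M-V/def2-TZVP//B3LYP-D3(BJ)/def2-SVP in the gas phase.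

One question remains open: where does the count begin? A second count gives a barrier that comes to 20.9 kcal/mol in electronic energy above the complex of the two partners at ωB97M-V/def2-TZVP//B3LYP-D3(BJ)/def2-SVP in the gas phase. The same complex as zero gives a barrier that comes to 24.3 kcal/mol in free energy (harmonic, 1 atm) above the complex of the two partners at ωB97M-V/def2-TZVP//B3LYP-D3(BJ)/def2-SVP in the gas phase. With the treatment of low modes, the count from it stands at a barrier that comes to 22.8 kcal/mol in free energy (low modes after Grimme, 1 atm) above the complex of the two partners at ωB97M-V/def2-TZVP//B3LYP-D3(BJ)/def2-SVP in the gas phase. How far apart do the two zeros lie? Counted from the complex of the two partners the barrier in electronic energy at B3LYP-D3(BJ)/def2-SVP in the gas phase is 5.9 kcal/mol higher than counted from the separated molecules. Keep basis-set superposition in mind: with a double-zeta basis, partners that sit close use each other's basis functions, so the complex and the saddle point both come out a few kcal/mol too low relative to the separated molecules.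

Where does the step lead? The step shows a reaction energy that comes to -73.5 kcal/mol in electronic energy between the minima at the two ends of the path at B3LYP-D3(BJ)/def2-SVP in the gas phase. The step has a reaction energy that comes to -77.6 kcal/mol in electronic energy between the minima at the two ends of the path at ωB97M-V/def2-TZVP//B3LYP-D3(BJ)/def2-SVP in the gas phase.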